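`C/[N+:7]([CH2-:9])=[CH:5]\C#N.C1CC1[CH:6]=[CH2:2]`

Two new single bonds have to be made: C5-C6 forms, and C9-C2 forms. No bond of either molecule is broken outright. The first reactant, `C/[N+:7]([CH2-:9])=[CH:5]\C#N`, carries a formal positive charge on N7 and a formal negative charge on the methylene carbon C9; N7 also bears a methyl group, and C5, drawn with a double bond to N7, bears the cyano group. The second reactant, `C1CC1[CH:6]=[CH2:2]`, is an alkene whose inner carbon C6 carries a cyclopropyl ring and whose end C2 is a plain methylene. In this pairing the substituted carbon C6 meets the carbon with the cyano group, C5, and the two methylene ends C2 and C9 meet each other. As the ring closes, C6-C2 drops to a single bond, and so does N7-C5. The product `C[N:7]1[CH2:9][CH2:2][C@H:6](C2CC2)[C@@H:5]1C#N` is a saturated five-membered ring made of N7, C9, C2, C6 and C5, free of formal charges, with the cyano group and the cyclopropyl ring on neighbouring ring carbons. The saddle point that links the two sides has the endo shape.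

The saddle point and the minima on both sides were optimised at B3LYP-D3(BJ)/def2-SVP in the gas phase; each of the other levels is a single point on those structures. How high is the barrier of this ring closure, and how far does the number depend on the level that is named with it? A convention comes before any answer: unless something else is named, an energy here is an electronic energy at B3LYP-D3(BJ)/def2-SVP in the gas phase, and a barrier is counted from the separated molecules.

The shifts are told from the geometry's own level outward, beginning with its nearest relative by name. In the calculation, going from B3LYP-D3(BJ)/def2-SVP to B3LYP/def2-SVP//B3LYP-D3(BJ)/def2-SVP, in electronic energy in the gas phase, raises the barrier, counted from the separated molecules, by 9.1 kcal/mol. For the next level, with another name and another basis set, going from B3LYP-D3(BJ)/def2-SVP to M06-2X/def2-TZVP//B3LYP-D3(BJ)/def2-SVP, in electronic energy in the gas phase, raises the barrier, counted from the separated molecules, by 3.9 kcal/mol. For the third, going from B3LYP-D3(BJ)/def2-SVP to ωB97M-V/def2-TZVP//B3LYP-D3(BJ)/def2-SVP, in electronic energy in the gas phase, raises the barrier, counted from the separated molecules, by 3.4 kcal/mol.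

What, then, are the barriers themselves? The starting value of all three shifts is a barrier of 0.1 kcal/mol in electronic energy above the separated molecules at B3LYP-D3(BJ)/def2-SVP in the gas phase. The single points, taken in the same order, yield a barrier of 9.2 kcal/mol in electronic energy above the separated molecules at B3LYP/def2-SVP//B3LYP-D3(BJ)/def2-SVP in the gas phase. Next comes a barrier of 4.0 kcal/mol in electronic energy above the separated molecules at M06-2X/def2-TZVP//B3LYP-D3(BJ)/def2-SVP in the gas phase. The series closes with a barrier of 3.5 kcal/mol in electronic energy above the separated molecules at ωB97M-V/def2-TZVP//B3LYP-D3(BJ)/def2-SVP in the gas phase.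

What does the closure of the ring return in energy, counted between the two sides? The optimised structures have a reaction energy of -57.5 kcal/mol in electronic energy between the separate, relaxed molecules of the two sides at B3LYP-D3(BJ)/def2-SVP in the gas phase. The first single point yields a reaction energy of -49.7 kcal/mol in electronic energy between the separate, relaxed molecules of the two sides at B3LYP/def2-SVP//B3LYP-D3(BJ)/def2-SVP in the gas phase. The second has a reaction energy of -60.5 kcal/mol in electronic energy between the separate, relaxed molecules of the two sides at M06-2X/def2-TZVP//B3LYP-D3(BJ)/def2-SVP in the gas phase. The third comes out as a reaction energy of -65.3 kcal/mol in electronic energy between the separate, relaxed molecules of the two sides at ωB97M-V/def2-TZVP//B3LYP-D3(BJ)/def2-SVP in the gas phase.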